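In `CN=[C:1]=[N:4]C.c1ccc([C:6](=[O:9])[OH:3])nc1>>C/N=[C:1](/[NH:4]C)[O:9][C:6](c1ccccn1)=[O:3]` the bonds to make are N4-H3 and C1-O9, and the bond to break is O3-H3. As drawn, from left to right, this step is an addition of a carboxylic acid to a carbodiimide over a ring of six, giving the O-acylisourea.

Start with the carbodiimide, `CN=[C:1]=[N:4]C`. Its central carbon, C1, carries two nitrogens and nothing else, with a double bond to each. One of these nitrogens is N4 and the other has no label. Each bears one methyl group, and neither bears a hydrogen as drawn.

The acid, `[O:9]=[C:6]([OH:3])c1ccccn1`, is a pyridine ring with a carboxylic acid group on the ring carbon next to the ring nitrogen. C6 is the acid carbon. It holds that ring carbon, O9 by a double bond and O3 by a single bond. O3 carries H3, the acid hydrogen.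

Now follow the atoms into the product, `C/N=[C:1](/[NH:4]C)[O:9][C:6](=[O:3])c1ccccn1`. H3 leaves O3 and ends up on N4, so N4 carries three groups: its methyl group, C1 and the former H3. The N4-C1 bond drops to a single bond. The other carbon-nitrogen bond at C1 stays double as drawn, and its nitrogen keeps its methyl group. O9 ends up on C1, so C1 holds three heteroatoms: N4, the unlabelled nitrogen and O9.

At the acid carbon the two oxygens trade jobs. C6-O3 rises to a double bond and O9-C6 drops to a single bond. O3, which held the hydrogen in the acid, is the carbonyl oxygen of the product. O9, the carbonyl oxygen of the acid, is the link between C6 and C1.

That leaves the groups standing beside the reacting atoms, which come through unchanged as drawn. N4 has its methyl group. C1 has the second nitrogen with its methyl group. C6 has the pyridine ring, with the ring nitrogen two bonds away from C6. The ring appears the same on both sides of the arrow, and so do both methyl groups.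

At B3LYP-D3(BJ)/def2-SVP in the gas phase: electronic energies, counted from the complex of the two partners; a bond's progress is the share made of its change in Wiberg bond order between the path's two ends. The barrier comes to 13.8 kcal/mol, the reaction energy to -7.9 kcal/mol. At the saddle point N4-H3 measures 1.15 Å (bond order 0.57), C1-O9 measures 2.12 Å (bond order 0.21) and O3-H3 measures 1.37 Å (bond order 0.30). On the mean the three forming and breaking bonds have come 48% of their way at the saddle point; the 47 steps of its class computed alike show a median of 48%, eight of ten between 43% and 51%: this step lies inside that span. These steps split at their median reaction energy, -5.9 kcal/mol: the more downhill half has its saddle points at a median of 47%, the other half at 50%: in this class the bonds have come less far at the saddle points of the more downhill steps; this step is of the more downhill half. Its class beside two others computed alike, in the order of their median reaction energies; each gives that median and the median of how far the bonds have come at the saddle points: a gas-phase insertion of a singlet carbene into the O-H bond of a single alcohol molecule, 86 steps: -65.5 kcal/mol, 48%; a [2+2] cycloaddition of two ketenes to a cyclobutane-1,3-dione, 37 steps: -27.5 kcal/mol, 39%; this step's class, 47 steps: -5.9 kcal/mol, 48%. On a next step of this step's class allow for 5 points to either side of the class's median: eight of ten or more of its steps lie within that; less far the more downhill that next step is.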